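The frontier orbital energies of the two molecules in `FC[C:6](CF)=[O+:1][O-:5].C1COC(C[OH:7])O1>>FC[C:6](CF)([O:1][OH:5])[O:7]CC1OCCO1` are the starting point. As drawn, from left to right, this step is an addition of the O-H bond of a single water or alcohol molecule across a carbonyl oxide, computed in the gas phase. Partner A is `[O-:5][O+:1]=[C:6](CF)CF`, which bears O1, O5 and C6, and partner B is `[OH:7]CC1OCCO1`, which bears O7 and H7. The setting, unless another is named: electronic energy, ωB97M-V/def2-TZVP//B3LYP-D3(BJ)/def2-SVP, the gas phase, with a barrier measured from the complex of the two partners. The orbitals of the first molecule are the HOMO of partner A at -6.7 eV at B3LYP-D3(BJ)/def2-SVP and the LUMO of partner A at -2.3 eV at B3LYP-D3(BJ)/def2-SVP. Those of the second are the HOMO of partner B at -6.9 eV at B3LYP-D3(BJ)/def2-SVP and the LUMO of partner B at 1.5 eV at B3LYP-D3(BJ)/def2-SVP. Which pairing of a filled orbital with an empty one lies closer? The gap from the HOMO of partner B to the LUMO of partner A at B3LYP-D3(BJ)/def2-SVP, 4.6 eV, is smaller than the gap from the HOMO of partner A to the LUMO of partner B at B3LYP-D3(BJ)/def2-SVP, 8.2 eV.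

The drawn structures give the atoms involved. In partner A, C6 carries two fluoromethyl groups and is double-bonded to O1, which bears a formal positive charge, while O5 bears a formal negative charge. Partner B contains a five-membered ring with two oxygen atoms. A methylene group on that ring carries O7, which holds H7. Two bonds form, C6-O7 and O5-H7, and O7-H7 breaks. C6-O1 drops to a single bond. Bond orders are Wiberg bond orders in the IAO basis and charges are IAO charges, at B3LYP-D3(BJ)/def2-SVP. How long are the reacting bonds at the saddle point, and how far has each one come?

The calculation locates a saddle point with C6-O7 at 2.01 Å and O5-H7 at 1.39 Å and O7-H7 at 1.10 Å at the transition state. C6-O7 has made 35% of its change in bond order. O5-H7 has made 25% of its change in bond order, and O7-H7 has made 24% of its change in bond order. At the transition state, O5-H7 and O7-H7 are about equally far along, and along the path O5-H7 and O7-H7 change together. Along the path the bonds change in one stage. On average the three forming and breaking bonds stand at 28% of their change in bond order at the transition state, and the saddle point is early.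

Which partner gives electrons on the way to this structure? Partner B has given up 0.06 e of charge at the transition state, and partner A has taken up 0.06 e of charge at the transition state. What does it cost to bend each partner into shape? The electronic distortion energy of partner B at B3LYP-D3(BJ)/def2-SVP in the gas phase, 13.7 kcal/mol, is smaller than that of partner A, 16.7 kcal/mol. Against this cost stands an electronic interaction energy of -41.2 kcal/mol between the two distorted partners at the transition state at B3LYP-D3(BJ)/def2-SVP in the gas phase.

How high is the climb, and where does the step end? The computed climb is a barrier of 9.8 kcal/mol in electronic energy above the complex of the two partners at ωB97M-V/def2-TZVP//B3LYP-D3(BJ)/def2-SVP in the gas phase. The step closes with a reaction energy that comes to -30.6 kcal/mol in electronic energy between the minima at the two ends of the path at ωB97M-V/def2-TZVP//B3LYP-D3(BJ)/def2-SVP in the gas phase.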